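I start with what is drawn: `C[C:8]1=[C:6](c2cccc(C(F)(F)F)c2)[CH2:2][O:9][S@:3](=O)[CH2:5]1`. I walk round the ring. S3 carries an oxygen outside the ring and is bonded to O9 and to the methylene carbon C5. O9 is bonded to the methylene carbon C2. C2 sits on C6, and C6 bears the aryl group with its trifluoromethyl substituent. C8 bears a methyl group and is joined to C5. C6 and C8 share the double bond. I count six ring atoms: S3, O9, C2, C6, C8 and C5. I keep the two methylene carbons apart: C5 is the one on sulfur, C2 the one on oxygen. The substituted alkene carbons stand next to these two carbons, and the sulfur unit closes the ring on the far side.

Now the reaction as drawn: `C[C:8]1=[C:6](c2cccc(C(F)(F)F)c2)[CH2:2][O:9][S@:3](=O)[CH2:5]1>>C[C:8]([C:6](c1cccc(C(F)(F)F)c1)=[CH2:2])=[CH2:5].O=[S:3]=[O:9]`. I commit to the bonds. C5-S3 breaks. C2-O9 breaks. The sulfur leaves with both of its oxygens as `O=[S:3]=[O:9]`. The four carbons C2, C6, C8 and C5 remain as the backbone of the diene `[CH2:5]=[C:8](C)[C:6](=[CH2:2])c1cccc(C(F)(F)F)c1`. C5-C8 rises to a double bond. C6-C2 rises to a double bond. C8-C6 drops to a single bond. O9-S3 gains double-bond character.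

Where is the fork? The bonds are the same on both paths, and so are the reactant and the two products. The paths go by two names, endo and exo. On each of them the reacting atoms form a ring of six atoms at the transition state.

What would one expect from the structures alone? The forecaster pictured the exocyclic oxygen on S3 lying over the developing diene on the endo path. It reasoned that the diene would donate into low-lying antibonding orbitals of the sulfur-oxygen unit as the two bonds loosened. The forecaster argued that the exo arrangement would forgo that stabilization. The forecaster expected that the endo path would have the lower barrier. The forecaster thought that the contact would be only partly developed at both transition states, and that this would keep the gap limited.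

Energies are given in electronic energy at ωB97M-V/def2-TZVP//B3LYP-D3(BJ)/def2-SVP in the gas phase, unless something else is named, and a barrier is counted from the reactant at its lowest located minimum. The blind forecast that the endo path would have the lower barrier holds: the barrier in electronic energy above the reactant at its lowest located minimum at ωB97M-V/def2-TZVP//B3LYP-D3(BJ)/def2-SVP in the gas phase on the endo path, 22.7 kcal/mol, is lower than that on the exo path, 26.5 kcal/mol. On the size of the gap, the blind forecast of 2.0 kcal/mol for the gap by which the endo path would lie below the other, both barriers taken in electronic energy above the reactant at its lowest located minimum at ωB97M-V/def2-TZVP//B3LYP-D3(BJ)/def2-SVP in the gas phase, came out 1.8 kcal/mol too small, which counts as a hit.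

I go back to the saddle points and follow each path in turn. I take the endo path and read the two breaking bonds there. The optimised structure has lengths of 2.21 Å for C5-S3 and 2.00 Å for C2-O9 at the endo transition state. Then I do the same on the exo path, where the structure has lengths of 2.32 Å for C5-S3 and 1.96 Å for C2-O9 at the exo transition state.

Next I want a measure of how far these bonds have moved. I settle the measure: the bond orders are of Wiberg's kind, in the IAO basis, at B3LYP-D3(BJ)/def2-SVP. Measured this way, the two paths are about the same in the share of its change in bond order that C5-S3 has made and the share of its change in bond order that C2-O9 has made, all at the transition state. Along the path, the transition state is central in both paths.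

Now I commit to the verdict on the two barriers. The endo path is favoured over the exo path, of the paths computed. In numbers, the barrier in electronic energy above the reactant at its lowest located minimum at ωB97M-V/def2-TZVP//B3LYP-D3(BJ)/def2-SVP in the gas phase of the endo path lies 3.8 kcal/mol below that of the exo path.

I check the products next. The reaction energy in electronic energy between the separate, relaxed molecules of the two sides at ωB97M-V/def2-TZVP//B3LYP-D3(BJ)/def2-SVP in the gas phase on the exo path, 10.0 kcal/mol, and that on the endo path, 10.0 kcal/mol, are about the same.

The same saddle points can also be read at the level of the geometry. There, the barrier in electronic energy above the reactant at its lowest located minimum at B3LYP-D3(BJ)/def2-SVP in the gas phase on the endo path, 17.7 kcal/mol, is lower than that on the exo path, 21.0 kcal/mol.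

I put the two breaking bonds side by side. C5-S3 at the endo transition state, 2.21 Å, is shorter than that bond at the exo transition state, 2.32 Å. For the other breaking bond, C2-O9 at the endo transition state, 2.00 Å, is longer than that bond at the exo transition state, 1.96 Å.

Does the C5-S3 distance at the transition state go along with the barrier in this pair?

In this pair the lower barrier in electronic energy above the reactant at its lowest located minimum at ωB97M-V/def2-TZVP//B3LYP-D3(BJ)/def2-SVP in the gas phase goes with the shorter C5-S3 distance at the transition state.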